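I start with what is drawn. The first molecule is `C/[N:9]=[N+:6](\C)[N-:1]C(C)=O`, a chain of three nitrogens. N1 carries the acetyl group and the formal minus charge. N6 stands in the middle, with a methyl group and the formal plus charge. N9 carries a methyl group and is double-bonded to N6. The second molecule is `[CH:2]#[C:3]c1ccoc1`. C2 is the terminal alkyne carbon with its hydrogen. C3 carries the furyl ring.

Now the fork. The two ends of the nitrogen chain can meet the two alkyne carbons in two ways. On path 1 the pairing is this: `CC(=O)[N-:1]/[N+:6](C)=[N:9]/C.c1cc([C:3]#[CH:2])co1>>CC(=O)[N:1]1[N:6](C)[N:9](C)[CH:2]=[C:3]1c1ccoc1`. Here N9-C2 forms and N1-C3 forms. On path 2 the alkyne is turned round: `CC(=O)[N-:1]/[N+:6](C)=[N:9]/C.c1cc([C:3]#[CH:2])co1>>CC(=O)[N:1]1[N:6](C)[N:9](C)[C:3](c2ccoc2)=[CH:2]1`. Here N9-C3 forms and N1-C2 forms. Two bonds form on each path, and each product has a ring of five atoms. On both paths N9-N6 drops to a single bond and C2-C3 drops to a double bond.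

Before any number, I ask what the structures alone would suggest. The forecaster reasoned that N1 would be the poorer nucleophile, with its charge spread into the carbonyl. It reasoned that N9 would be the more nucleophilic end. It reasoned that attack on C2 would put negative character on C3, where the furyl ring could spread it. The forecaster judged that N9 on C2 with N1 on C3 would be the electronic match. It reasoned that path 2 would keep the acetyl group away from the furyl ring. The forecaster expected that the electronic term would outweigh that point and that path 1 would have the lower barrier by a small margin.

Energies are given in electronic energy at ωB97M-V/def2-TZVP//B3LYP-D3(BJ)/def2-SVP in the gas phase, unless something else is named, and a barrier is counted from the separated molecules. Turning to the two barriers, the blind forecast that path 1 would have the lower barrier does not hold: the barrier in electronic energy above the separated molecules at ωB97M-V/def2-TZVP//B3LYP-D3(BJ)/def2-SVP in the gas phase on path 2, 12.4 kcal/mol, is lower than that on path 1, 15.7 kcal/mol. The blind forecast of 1.5 kcal/mol for the gap by which path 1 would lie below the other, both barriers taken in electronic energy above the separated molecules at ωB97M-V/def2-TZVP//B3LYP-D3(BJ)/def2-SVP in the gas phase, came out 4.8 kcal/mol too large.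

Next I follow each path to its transition state. By bond order is meant the Wiberg bond order in the IAO basis, by charge the IAO charge, at B3LYP-D3(BJ)/def2-SVP. I take path 1 and the bond to C2: N9-C2 has made 37% of its change in bond order at the transition state of path 1. Then the bond to C3: N1-C3 has made 20% of its change in bond order. Which of the two has moved on? N9-C2 is further along than N1-C3 at the transition state of path 1. Now path 2 and the bond to C3: N9-C3 has made 29% of its change in bond order at the transition state of path 2. Then the bond to C2: N1-C2 has made 33% of its change in bond order. Where do the two saddle points sit on their paths? The transition state is early in both paths.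

I put the two paths side by side. The barrier in electronic energy above the separated molecules at ωB97M-V/def2-TZVP//B3LYP-D3(BJ)/def2-SVP in the gas phase of path 1 lies 3.3 kcal/mol above that of path 2. Path 2 is favoured over path 1, of the paths computed.

What sets the two transition states apart? I go through the atoms one at a time. I take N9: the charge on N9 at the transition state of path 2, -0.18 e, is more negative than that at the transition state of path 1, -0.15 e. Then N1: the charge on N1 at the transition state of path 2, -0.27 e, and that at the transition state of path 1, -0.28 e, are about the same. On the alkyne carbons, path 1 has -0.17 e on C2 at the transition state of path 1 and -0.03 e on C3. Path 2 has -0.19 e on C2 at the transition state of path 2 and -0.04 e on C3.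

What about the two products? The reaction energy in electronic energy between the separate, relaxed molecules of the two sides at ωB97M-V/def2-TZVP//B3LYP-D3(BJ)/def2-SVP in the gas phase on path 1, -63.6 kcal/mol, is higher than that on path 2, -66.7 kcal/mol.

One more pair of barriers remains. The barrier in electronic energy above the separated molecules at B3LYP-D3(BJ)/def2-SVP in the gas phase on path 2, 6.6 kcal/mol, and that on path 1, 7.6 kcal/mol, are about the same.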